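I begin with what the forecaster had. It saw the structures and the bonds that change. It saw no number from the calculation. I put the step down as drawn: `c1(ccc(cc1)OC)C1[C@](C(=O)OC)(OC(C=1O)=O)Cc1ccc(O)c(c1)C[C:6]([O:9][CH2:5][CH:4]=[CH2:2])=[CH2:1]>>c1(C[C:6](=[O:9])[CH2:1][CH2:2][CH:4]=[CH2:5])cc(ccc1O)C[C@@]1(C(c2ccc(cc2)OC)=C(O)C(=O)O1)C(OC)=O`

The step is a Claisen shift of an allyl enol ether.

I read the labels. C1 is the methylene end of the enol ether, double-bonded to C6. O9 joins C6 to C5. C5 carries C4, and C4 is double-bonded to the terminal carbon C2. C6 also bears a methylene group tied to a phenol ring. C2-C1 forms. C5-O9 breaks. In the product, O9 is the ketone oxygen on C6. That settles the atoms, so I move to the reasoning.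

The forecaster judged that the reacting core was almost the unsubstituted ether. It reasoned that a single bond must be largely broken before the new one had much strength. The barrier should therefore stay substantial, it argued. It thought the benzylic group on C6 would lower the barrier slightly. The ortho hydroxyl group might help a little through contact with O9. The forecaster reasoned that the reactant could enjoy the same contact, so the net effect should be small. The remote ring should count for little. It expected a barrier a little below that of the unsubstituted ether. The forecaster expected bond breaking to run ahead of bond making. It expected a well-stretched C5-O9 bond and a long forming C2-C1 bond.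

Now I turn to the numbers. The zero is the path's first minimum, with gas-phase electronic energy, if nothing else is said. Geometries and energies stem from a neural network potential named OrbMol v2.

The height comes first. This step has a barrier of 28.2 kcal/mol. The blind guess of 28.0 kcal/mol for the barrier ended up 0.2 kcal/mol too low. The path was followed from a single starting conformer.

I commit to that and look at the balance of the step. Next comes a reaction energy of -24.0 kcal/mol between the path's two minima.

Now the bonds, where GFN2-xTB provided the bond orders, of Wiberg's kind. The enol ether part shows a bond order of 1.49 for C6-C1 at the saddle and a bond order of 1.36 for O9-C6. The allyl part shows a bond order of 1.36 for C4-C5 and a bond order of 1.55 for C2-C4.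

I take the breaking bond next. I note C5-O9 of length 1.43 Å in the path's first minimum. The saddle point has a bond order of 0.48 for C5-O9 at the saddle. Beside it stands C5-O9 at 1.87 Å at the saddle point. The forecast of 1.95 Å for C5-O9 turned out 0.08 Å too long.

One bond remains, the new one. I note a C2-C1 length of 1.53 Å in the path's last minimum. The saddle point has a bond order of 0.34 for C2-C1 at the saddle. Beside it stands C2-C1 at 2.22 Å in the transition structure. The guess of 2.30 Å for C2-C1 turned out 0.08 Å too long. The potential was built to copy ωB97M-V with def2-TZVPD. To match DFT on like steps, the energy of the saddle point was lowered by three tenths of a kcal/mol.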